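`N1(C([c:2]2[c:4]([c:6]([CH2:5]N)c(C)nc2C1)-[c:3]1[cH:7]cc(c[c:1]1Cl)Cl)=O)C(=O)OCC`, molecule A, opens at an ethyl carbamate whose nitrogen sits in a five-membered lactam fused to a pyridine ring. Along that pyridine ring one passes a methyl group, then an aminomethyl group on C6, and arrives at C4, where a dichlorophenyl ring hangs through C4-C3. Of its two chlorines, one lies beside the axis and the other lies across the ring from C3. The source of both geometries and energies is OrbMol v2 (a neural network potential). The walk stops at that axis, with four ring atoms flanking the bond. Around C4-C3 of molecule A, C2 belongs to a fused ring, C6 bears a methylene carbon, C7 bears a hydrogen and C1 bears a chlorine. In the flat form of molecule A C6 lines up with C7, and C2 with C1. The group joined through C6-C5 of molecule A turns as well.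

`O[C@@H]1C[C@H](OC(C1)=O)CC[n:14]1c(C)c[cH:12][c:17]1-[c:16]1[c:13]([O:15]C)ccc[cH:10]1`, molecule B, begins at a six-membered lactone bearing a hydroxyl group, with both of its ring stereocentres drawn in fixed configuration. From the lactone a two-carbon chain leads to N14 of a methylpyrrole, and the neighbouring C17 holds a methoxyphenyl ring through C16-C17. Next to the axis of molecule B, N14 bears a methylene carbon, C12 bears a hydrogen, C13 bears a methoxy group and C10 bears a hydrogen. Going through the plane brings C13 of molecule B past C12 and C10 past N14.

`[c:18]1(-[c:23]2[c:24]3c(c(c[cH:22]2)OC)cccc3)[n:25](cn[cH:20]1)[CH2:19]CNc1cccc2c1cccc2`, molecule C, starts at a naphthalene ring carrying an amino nitrogen, and a two-carbon chain runs from that nitrogen to N25 of an imidazole ring. The neighbouring C18 is bonded to C23 of a methoxynaphthalene, which gives the drawing a naphthalene unit at each end with the imidazole between them. Next to the axis of molecule C, C20 bears a hydrogen, N25 bears a methylene carbon, C22 bears a hydrogen and C24 belongs to a fused ring. In the flat form of molecule C N25 lines up with C22, and C20 with C24.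

Each shows a rotation about the bond that joins two aromatic rings, through the plane. Start and end carry the same bonds in all three paths. How do the three barriers rank, one against another? Barriers count from the starting form, in gas-phase electronic energy. The first profile passes through a saddle point 39.0 kcal/mol above the start for molecule A. A single starting conformer stands behind each barrier. At the start the twist of one ring against the other of molecule A is about 85°, at the transition state 18°, at the end about 80°. Where C6 of molecule A passes C7, the nearest approach is H5···H7 at 1.93 Å. The end minus the start of molecule A is 0.6 kcal/mol, too little to call one the lower. The potential imitates ωB97M-V with def2-TZVPD.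

The second profile carries a barrier of 9.0 kcal/mol for molecule B. The twist of one ring against the other of molecule B reads 2° in the transition state, against about 60° at the start and about 80° at the end. Where C13 of molecule B passes C12, the nearest approach is O15···H12 at 2.10 Å. The step of molecule B ends 1.2 kcal/mol above its start. One saddle point was located for each molecule, and others may exist.

The third profile peaks at a 15.0 kcal/mol barrier for molecule C. The twist about C18-C23 of molecule C moves from about 60° through 3° in the transition state to about 55°. Where N25 of molecule C passes C22, the nearest approach is H19···H22 at 1.74 Å. The second minimum of molecule C sits 1.6 kcal/mol above the first. The molecules differ in more than the groups beside the axis. Read together, the three profiles answer the question posed above. From the lowest barrier to the highest the order is molecule B, molecule C, molecule A.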